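As drawn, the step runs `CC1(C2OCCO2)CC[C:9](=[O+:3][O-:8])CC1>>C[C@]1(C2OCCO2)CC[C@:9]2(CC1)[O:3][O:8]2`. C9 is a ring carbon with a ring methylene group on each side, and it is double-bonded to O3. O3 bears a formal positive charge and carries O8, which bears a formal negative charge. The reactant's carbocycle has six ring atoms, and the ring carbon across from the reacting centre holds a methyl group and a dioxolane ring. The step drawn here, read from left to right, is a closure of a carbonyl oxide to a dioxirane.

C9-O8 forms, and C9-O3 drops to a single bond. The product `CC1(C2OCCO2)CCC2(CC1)OO2` carries a three-membered ring of one carbon and two oxygens, spiro to the six-membered carbocycle.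

How high is the barrier to this closure, and how far does its number move when the kind of energy, the level or the medium is changed? Unless something else is named, barriers are counted from the reactant at its lowest located minimum and given in electronic energy, in the gas phase, at ωB97M-V/def2-TZVP//B3LYP-D3(BJ)/def2-SVP. On that footing the calculation gives a 19.6 kcal/mol barrier above the reactant at its lowest located minimum, in electronic energy at ωB97M-V/def2-TZVP//B3LYP-D3(BJ)/def2-SVP in the gas phase.

The next kind of energy carries the zero-point term, and there the saddle point has an 18.7 kcal/mol barrier above the reactant at its lowest located minimum, in electronic energy with zero-point energy at ωB97M-V/def2-TZVP//B3LYP-D3(BJ)/def2-SVP in the gas phase. Enthalpy comes next, with an 18.5 kcal/mol barrier above the reactant at its lowest located minimum, in enthalpy at ωB97M-V/def2-TZVP//B3LYP-D3(BJ)/def2-SVP in the gas phase. The harmonic free energy comes out as a 19.2 kcal/mol barrier above the reactant at its lowest located minimum, in free energy (harmonic, 1 atm) at ωB97M-V/def2-TZVP//B3LYP-D3(BJ)/def2-SVP in the gas phase.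

The treatment of low modes after Grimme gives each vibration an entropy between that of a harmonic oscillator and that of a free rotor, nearer the rotor the softer the vibration, while zero-point energy and enthalpy stay harmonic. This treatment yields a 19.1 kcal/mol barrier above the reactant at its lowest located minimum, in free energy (low modes after Grimme, 1 atm) at ωB97M-V/def2-TZVP//B3LYP-D3(BJ)/def2-SVP in the gas phase.

The standard state remains to be changed. With the treatment of low modes kept, the change yields a 19.1 kcal/mol barrier above the reactant at its lowest located minimum, in free energy (low modes after Grimme, 1 M) at ωB97M-V/def2-TZVP//B3LYP-D3(BJ)/def2-SVP in the gas phase.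

The same structures can also be taken to other levels. One set of structures, the saddle point and the minima on both sides as optimised at B3LYP-D3(BJ)/def2-SVP, gives a barrier in electronic energy above the reactant at its lowest located minimum in the gas phase of 22.2 kcal/mol at B3LYP-D3(BJ)/def2-SVP, 20.9 kcal/mol at B3LYP/6-31G(d), 23.0 kcal/mol at ωB97X-D/def2-SVP, 21.8 kcal/mol at ωB97X-D/def2-TZVP and 19.6 kcal/mol at ωB97M-V/def2-TZVP.

Solvent enters last, through a continuum treatment of each of two solvents. The barrier, counted from the reactant at its lowest located minimum, moves by 0.2 kcal/mol on the way from the gas phase into a conductor-like polarizable continuum model of acetonitrile, at B3LYP-D3(BJ)/def2-SVP, in electronic energy: the two values count as about the same. A further solvent comes next. The barrier, counted from the reactant at its lowest located minimum, moves by 0.0 kcal/mol on the way from the gas phase into a conductor-like polarizable continuum model of toluene, at B3LYP-D3(BJ)/def2-SVP, in electronic energy: the two values count as about the same.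

Where does the closure lead? The closure carries a -24.9 kcal/mol reaction energy between the minima at the two ends of the path, in electronic energy at ωB97M-V/def2-TZVP//B3LYP-D3(BJ)/def2-SVP in the gas phase.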